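Does `[CH:5]#[N+:4][NH-:8].CO[C@@H](C)[CH:3]=[O:6]>>CO[C@@H](C)[C@@H:3]1[NH:8][N:4]=[CH:5][O:6]1` make C5-O6 and N8-C3, and does it break any bond outright?

The step drawn here, read from left to right, is a 1,3-dipolar cycloaddition of a nitrile imine to a carbonyl group.

Both bonds form, and none breaks outright. C5-N4, drawn triple on the left, is double in the product, and O6-C3 drops to a single bond.

What does each molecule bring to those bonds? The molecule on the left is a chain of three atoms: C5 carries one hydrogen, N4 the formal positive charge, and N8 one hydrogen and the formal negative charge. The one on the right is an aldehyde: C3 is double-bonded to O6 and bears one hydrogen and a stereogenic carbon with a methoxy group and a methyl group.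

What does the product look like? It is a neutral five-membered ring, in the order C3, N8, N4, C5, O6, and C3 has become a stereocentre with its configuration drawn.

The geometries are those optimised in the gas phase, and a solvent model enters by single-point energies on them; barriers are told in electronic energy, at B3LYP-D3(BJ)/def2-SVP; as its zero a barrier has the separated molecules.

In the gas phase this step's barrier is 3.7 kcal/mol; in a conductor-like polarizable continuum model of acetonitrile it is 5.9 kcal/mol: a change of +2.2 kcal/mol.

In the class as counted, 54 steps, eight of ten shifts lie from +1.8 kcal/mol to +4.0 kcal/mol, around a median of +2.9 kcal/mol; this step is one of the counted; it lies within that span.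

With a further step of the class in view, the barrier in the conductor-like model of acetonitrile is estimated as the one in the gas phase plus 2.9 kcal/mol, in most cases within 1.1 kcal/mol, the farthest that the span runs from its median; the margin is on the shift alone, not on how true the continuum model is.

With this step's own numbers the rule reads 3.7 kcal/mol plus 2.9 kcal/mol, or 6.6 kcal/mol, and the calculation in the conductor-like model of acetonitrile has 5.9 kcal/mol; the two lie 0.7 kcal/mol apart, inside the margin; the barrier in the gas phase, left as it is, lies 2.2 kcal/mol from the value computed in the conductor-like model of acetonitrile.

How often such an estimate holds was counted on some computed cases of the class; for further cases it may hold less often.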